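How high is the barrier of this step, and which number should I quote as the barrier?

Start with the drawing: `C[C:9](=O)[O:2]/[CH:5]=[C:6](/C1CCCC1)[C:7](C)=[O:3]>>C[C:9](=O)[O:3]/[C:7](C)=[C:6](/C1CCCC1)[CH:5]=[O:2]`. On the left, O2 carries an acetyl group whose carbonyl carbon is C9, and O2 sits on C5, which bears one hydrogen. C5 is double-bonded to C6, and C6 carries a cyclopentyl ring. C7, the neighbour of C6, is a ketone carbon with a methyl group and the carbonyl oxygen O3. On the right, the acetyl group sits on O3, C7 is an enol carbon that keeps its methyl group, and C5 is an aldehyde carbon. So O3-C9 forms and O2-C9 breaks, C5-O2 rises to a double bond, O3-C7 drops to a single bond, C7-C6 rises to a double bond, and C6-C5 drops to a single bond. The step drawn here, read from left to right, is a 1,5-shift of an acyl group between the two oxygens of an enol ester of a 1,3-dicarbonyl compound.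

From the structures alone one would expect C9 to pass from O2 to O3 in one motion through a ring-shaped transition state. The forecaster argued that the barrier would be the cost of stretching the ester carbon-oxygen bond and of deforming the conjugated system until O3 could reach C9. The forecaster expected some relief from a nucleophilic closing oxygen and a leaving oxygen that stays conjugated. For the two ends of the step, the forecaster reasoned that trading a ketone for an aldehyde would cost stability. The forecaster expected the move of the double bond to a tetrasubstituted position to recover part of that cost. The product side should then lie above the reactant side.

Now let us put energies on the step. What follows is electronic energy at ωB97M-V/def2-TZVP on geometries from B3LYP-D3(BJ)/def2-SVP in the gas phase wherever nothing else is named, with each barrier counted from the reactant at its lowest located minimum. Bare electronic energy comes first, and the calculation gives a barrier in electronic energy above the reactant at its lowest located minimum at ωB97M-V/def2-TZVP//B3LYP-D3(BJ)/def2-SVP in the gas phase that comes to 20.1 kcal/mol. On the height of the saddle point: the blind forecast of 28.0 kcal/mol for the barrier in electronic energy above the reactant at its lowest located minimum at ωB97M-V/def2-TZVP//B3LYP-D3(BJ)/def2-SVP in the gas phase was 7.9 kcal/mol too high.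

Zero-point energy is the next term, and with it the step shows a barrier in electronic energy with zero-point energy above the reactant at its lowest located minimum at ωB97M-V/def2-TZVP//B3LYP-D3(BJ)/def2-SVP in the gas phase that comes to 19.2 kcal/mol. Enthalpy then brings a barrier in enthalpy above the reactant at its lowest located minimum at ωB97M-V/def2-TZVP//B3LYP-D3(BJ)/def2-SVP in the gas phase that comes to 18.7 kcal/mol. Going from electronic energy to enthalpy at B3LYP-D3(BJ)/def2-SVP in the gas phase lowers the barrier, counted from the reactant at its lowest located minimum, by 1.4 kcal/mol. Free energy comes next, with a barrier in free energy (harmonic, 1 atm) above the reactant at its lowest located minimum at ωB97M-V/def2-TZVP//B3LYP-D3(BJ)/def2-SVP in the gas phase that comes to 20.4 kcal/mol.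

The treatment of low modes after Grimme gives each vibration an entropy between that of a harmonic oscillator and that of a free rotor, closer to the rotor the softer the vibration, while zero-point energy and enthalpy stay harmonic. With that treatment the step has a barrier in free energy (low modes after Grimme, 1 atm) above the reactant at its lowest located minimum at ωB97M-V/def2-TZVP//B3LYP-D3(BJ)/def2-SVP in the gas phase that comes to 19.9 kcal/mol. The standard state comes last, and the harmonic treatment gives a barrier in free energy (harmonic, 1 M) above the reactant at its lowest located minimum at ωB97M-V/def2-TZVP//B3LYP-D3(BJ)/def2-SVP in the gas phase that comes to 20.4 kcal/mol. The treatment of low modes gives a barrier in free energy (low modes after Grimme, 1 M) above the reactant at its lowest located minimum at ωB97M-V/def2-TZVP//B3LYP-D3(BJ)/def2-SVP in the gas phase that comes to 19.9 kcal/mol.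

The count also has a second starting point of its own, which gives a barrier in electronic energy above the minimum at the reactant end of the path at ωB97M-V/def2-TZVP//B3LYP-D3(BJ)/def2-SVP in the gas phase that comes to 16.9 kcal/mol.

The step ends with a reaction energy in electronic energy between the minima at the two ends of the path at ωB97M-V/def2-TZVP//B3LYP-D3(BJ)/def2-SVP in the gas phase that comes to 1.7 kcal/mol. The path also shows a reaction energy in electronic energy between the minima at the two ends of the path at B3LYP-D3(BJ)/def2-SVP in the gas phase that comes to -0.2 kcal/mol. The two sides give a reaction energy in electronic energy between the separate, relaxed molecules of the two sides at ωB97M-V/def2-TZVP//B3LYP-D3(BJ)/def2-SVP in the gas phase that comes to 4.9 kcal/mol. The blind forecast of 2.0 kcal/mol for the reaction energy in electronic energy between the separate, relaxed molecules of the two sides at ωB97M-V/def2-TZVP//B3LYP-D3(BJ)/def2-SVP in the gas phase was 2.9 kcal/mol too low.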